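Which bonds have to be made and which broken, and between which atoms? Read them off the reaction as drawn: `Fc1cc(F)cc(-c2ccc[c:9]([N:5]=[N+:8]=[N-:6])[n:2]2)c1>>Fc1cc(F)cc(-c2ccc[c:9]3[n:5][n:8][n:6][n:2]23)c1`. As drawn, from left to right, this step is an azide-tetrazole ring closure. What does the left side hold? A pyridine ring, with its ring nitrogen labelled N2 and a neighbouring ring carbon labelled C9. C9 carries the azide group, a chain of three nitrogens: N5 is bonded to C9, N8 in the middle bears a formal plus charge, and N6 at the end bears a formal minus charge. The other carbon next to N2 carries a phenyl ring with two fluorines, both meta to the link. What has to be made? One bond, N2-N6, joins the end of the chain to the ring nitrogen. What has to be broken? As drawn, none of the bonds. You also see C9-N5, a single bond on the left, gain double-bond character on the right. And N2? It has two neighbours on the left, and on the right it has three: C9, N6 and the carbon that carries the fluorinated phenyl ring. The right side shows N8 and N6 with no formal charge. What ring have you made? It has five members, four nitrogens and one carbon, and it is fused to the six-membered ring, with C9 and N2 as the shared atoms. The structures are the gas-phase ones throughout, and a solvent model is laid on them in single-point calculations; one level serves throughout, B3LYP-D3(BJ)/def2-SVP, and the energies are electronic; every barrier is taken from the reactant at its lowest located minimum. From the gas phase to a conductor-like polarizable continuum model of acetonitrile this step's barrier goes from 21.2 kcal/mol to 19.9 kcal/mol; the shift with the change of medium is -1.3 kcal/mol. With 414 steps of this class counted, the same change of medium shifts the barrier by -1.2 kcal/mol in the median, and by -1.8 kcal/mol to -0.5 kcal/mol in eight of ten; this step is one of the counted; it lies within that span. For a further step that belongs to this class, take 1.2 kcal/mol off the value in the gas phase, and the result estimates that step's barrier in the conductor-like model of acetonitrile; the margin that goes with the estimate is 0.7 kcal/mol (so far does the span reach from its median); the margin takes up the spread of the shift: how near a continuum model comes to a real solvent is another matter; the margin of this class is larger than half of its median shift (0.7 kcal/mol against 1.2 kcal/mol): in eight of ten counted steps the barrier shifts the same way, by -1.8 kcal/mol at one end and -0.5 kcal/mol at the other. With this step's own numbers the rule reads 21.2 kcal/mol less 1.2 kcal/mol, or 20.0 kcal/mol, and the calculation in the conductor-like model of acetonitrile has 19.9 kcal/mol, so that 0.1 kcal/mol lies between the two, inside the margin; had nothing been taken off, 1.3 kcal/mol would lie between the two.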